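Notes to self on the propene transfer hydrogenation. Start from the drawings. The alkene is `C[CH:4]=[CH2:1]`: C1 is the terminal methylene carbon, C4 is the internal carbon and carries the methyl group. The hydrogen source is `[H]/N=C(/C)[CH:9](C)[NH2:8]`: C9 carries a methyl group, the hydrogen H9, the amino nitrogen N8 and, as its fourth neighbour, the carbon of an imine group. N8 holds H8. The products are `[H]/N=C(C)\C(C)=N\[H]`, with two carbon-nitrogen double bonds side by side, and `CCC`.

Bookkeeping of the bonds. C4-H9 forms and C1-H8 forms. H9-C9 breaks and H8-N8 breaks. C9-N8 rises to a double bond, and C4-C1 drops to a single bond. The reacting atoms C1, C4, H9, C9, N8 and H8 make up a ring of six atoms at the transition state.

What would one expect from the structures alone? The forecaster reasoned that no intermediate would be stable against simply finishing the second transfer, so it expected a path in one stage. The forecaster thought the hydrogen on nitrogen would be the more mobile of the two. It reasoned that the arrival of H8 at C1 should build positive character at C4, which the hydride-like H9 would then relieve. C1-H8 was therefore expected to change before H9-C9. The forecaster argued that a neutral amine and an unactivated alkene would make a demanding pair, since two strong sigma bonds should have to break with little help from the alkene. The forecaster judged that the transition state would be central.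

Now walk the path. Conventions before any number: the level is B3LYP-D3(BJ)/def2-SVP in the gas phase and the energies are given in electronic energy, unless something else is named; a barrier is counted from the complex of the two partners. Also, bond orders are Wiberg bond orders in the IAO basis.

The opening stop is on the reactant side, and the thing to look at there is how close H9 and H8 stand to their new carbons and what their old bonds still hold: 25% into the stretch of the path in which the bonds change, the electronic energy at B3LYP-D3(BJ)/def2-SVP in the gas phase stands at 20.5 kcal/mol above the complex of the two partners; C4-H9 is 1.71 Å long (bond order 0.11), C1-H8 is 1.82 Å long (0.08), H9-C9 is 1.12 Å long (0.79), H8-N8 is 1.05 Å long (0.84).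

Next question: how high is the top? The calculation finds a 36.2 kcal/mol barrier in electronic energy above the complex of the two partners at B3LYP-D3(BJ)/def2-SVP in the gas phase. A single-point check on the same geometry comes out as a 45.7 kcal/mol barrier in electronic energy above the complex of the two partners at ωB97M-V/def2-TZVP//B3LYP-D3(BJ)/def2-SVP in the gas phase. Against that first number, the blind forecast of 29.0 kcal/mol for the barrier in electronic energy above the complex of the two partners at B3LYP-D3(BJ)/def2-SVP in the gas phase came out 7.2 kcal/mol too low.

Where on the path is the top? The transition state lies at 51% of the stretch of the path in which the bonds change. The blind forecast that the transition state would be central holds: judged by how far the bond changes have come, the transition state is central.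

How do the four bonds to hydrogen compare at that point? For the H9 pair, at the transition state, H9-C9 and C4-H9 are about equally far along. For the H8 pair, H8-N8 and C1-H8 are about equally far along at the transition state. Across the two pairs, at the transition state, H9-C9 is further along than C1-H8.

Concerning the sequence along the whole path, the blind forecast that C1-H8 would change before H9-C9 along the path has the numbers leaning against it: they put H9-C9 ahead, though not by enough on every measure for a firm call.

Then the product side, with the same four bonds to check, now from the point of view of propane and the diimine: 75% into the stretch of the path in which the bonds change, the electronic energy at B3LYP-D3(BJ)/def2-SVP in the gas phase stands at 15.9 kcal/mol above the complex of the two partners; C4-H9 is 1.11 Å long (bond order 0.85), C1-H8 is 1.11 Å long (0.83), H9-C9 is 1.74 Å long (0.09), H8-N8 is 1.64 Å long (0.12).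

Last item, the number of stages: the blind forecast that the path would run in one stage holds: the path has a single stage.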